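Faced with `c1c(O)[c:1]([cH:7][c:3](c1)F)NC(=O)c1ccc(CNc2ccncc2)cc1.[CH3:4]>>C1(C=C[C:3]([C@@H:7]([CH3:4])[C:1]=1NC(=O)c1ccc(CNc2ccncc2)cc1)F)O`, the forecaster thought at once of what C7 would give up. It reasoned that a new bond to the methyl carbon C4 would turn C7 into a tetrahedral centre and cost the ring its aromatic character.

In kind, the step is an attack of a small carbon radical at a ring carbon of a six-membered aromatic ring.

The drawing puts the amide nitrogen on C1, the fluorine on C3 and a hydrogen on C7, the carbon between them. In the drawn product C7 bears the methyl group and that hydrogen, C3 is the radical carbon bearing fluorine, and C7-C3 and C1-C7 each drop to a single bond.

The forecaster expected the unpaired electron to spread over the ring, with spin mainly on C1, C3 and the carbon para to C7. The strong new carbon-carbon bond should outweigh the lost ring stabilisation, and the step should be moderately exothermic. That loss should still offset much of the driving force. The transition state should therefore be early, though it should not be extremely early.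

A methyl radical should be only weakly selective, so substituent effects should stay modest. The forecaster argued that the amide nitrogen could stabilise spin at C1. The fluorine might give slight help, but it would also withdraw electrons. The hydroxyl group was thought to matter less. The two groups beside C7 should add a small cost. Weak dispersion attraction between the radical and the large substrate should lower the transition state slightly.

The forecaster concluded that the barrier should come close to that of methyl addition to a simple benzene ring. It should be slightly lower, thanks to the amide nitrogen. The forming bond should be long at the transition state.

For the energies, counting starts at the separate molecules, with gas-phase electronic energy. Energies and geometries were computed with a neural network potential, OrbMol v2.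

The methyl radical meets the substrate with a barrier that comes to 8.0 kcal/mol. The blind guess of 7.0 kcal/mol for the barrier was 1.0 kcal/mol too low. Beside that barrier stands a reaction energy of -18.1 kcal/mol between the separated, relaxed molecules of the two sides. A single initial conformer underlies the barrier.

Now the ring. Around C7, the reactant has C7-C3 at 1.37 Å at the reactant end of the path and C1-C7 measuring 1.39 Å at the reactant end of the path. The transition state shows C7-C3 of length 1.40 Å at the transition state and C1-C7 measuring 1.42 Å in the transition state. The product has C7-C3 measuring 1.49 Å at the product end of the path and C1-C7 measuring 1.51 Å at the product end of the path.

The remaining question is the new bond. The product shows C7-C4 measuring 1.54 Å at the product end of the path. The transition state has C7-C4 at 2.18 Å at the transition state. The forecast of 2.28 Å for C7-C4 lay 0.10 Å too long. The potential aims to copy ωB97M-V/def2-TZVPD. The energy of the separated reactants was raised by four tenths of a kcal/mol, a shift fitted to DFT on similar steps.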